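`CO[C:1]([CH:9]=[CH2:6])=[CH2:8].O=C1C=C(Cl)C(=O)[CH:4]=[CH:7]1`

A methoxy group sits on C1 of `CO[C:1]([CH:9]=[CH2:6])=[CH2:8]`, one of the two inner carbons of the diene; C1 is bonded to the methylene end C8 and to C9, which carries the methylene end C6. In `O=C1C=C(Cl)C(=O)[CH:4]=[CH:7]1`, C4 and C7 share a ring double bond, and each of them is bonded to a carbonyl carbon; the chlorine atom sits on the ring's other carbon-carbon double bond. The two molecules combine as `CO[C:1]([CH:9]=[CH2:6])=[CH2:8].O=C1C=C(Cl)C(=O)[CH:4]=[CH:7]1>>CO[C:1]1=[CH:9][CH2:6][C@H:4]2C(=O)C(Cl)=CC(=O)[C@H:7]2[CH2:8]1`. The step drawn here, read from left to right, is a Diels-Alder reaction. Two bonds form, C6-C4 and C8-C7, and a new six-membered ring closes through C1, C9, C6, C4, C7 and C8. C9-C1 rises to a double bond, while C6-C9, C1-C8 and C4-C7 each drop to a single bond.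

The saddle point and the minima on both sides were optimised at B3LYP-D3(BJ)/def2-SVP. The transition state is exo, and its reacting atoms form a ring of six atoms. How high is the barrier on these structures, and what value does each further level assign to the same saddle point? The level is B3LYP-D3(BJ)/def2-SVP in the gas phase and the energies are given in electronic energy, unless something else is named; a barrier is counted from the separated molecules. The calculation gives a 9.3 kcal/mol barrier above the separated molecules, in electronic energy at B3LYP-D3(BJ)/def2-SVP in the gas phase. The next value for this saddle point is a 12.5 kcal/mol barrier above the separated molecules, in electronic energy at M06-2X/6-31G(d)//B3LYP-D3(BJ)/def2-SVP in the gas phase. The remaining value is a 16.4 kcal/mol barrier above the separated molecules, in electronic energy at ωB97M-V/def2-TZVP//B3LYP-D3(BJ)/def2-SVP in the gas phase.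

What energy separates the two ends of the step? The geometry's own level yields a reaction energy of -43.8 kcal/mol between the separate, relaxed molecules of the two sides, in electronic energy at B3LYP-D3(BJ)/def2-SVP in the gas phase. The first set of single points gives a reaction energy of -49.2 kcal/mol between the separate, relaxed molecules of the two sides, in electronic energy at M06-2X/6-31G(d)//B3LYP-D3(BJ)/def2-SVP in the gas phase. The second set gives a reaction energy of -45.3 kcal/mol between the separate, relaxed molecules of the two sides, in electronic energy at ωB97M-V/def2-TZVP//B3LYP-D3(BJ)/def2-SVP in the gas phase.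

How far does each single-point barrier stand from the value at the geometry's own level? In electronic energy in the gas phase, the change from B3LYP-D3(BJ)/def2-SVP to M06-2X/6-31G(d)//B3LYP-D3(BJ)/def2-SVP raises the barrier, counted from the separated molecules, by 3.2 kcal/mol. For the remaining level, in electronic energy in the gas phase, the change from B3LYP-D3(BJ)/def2-SVP to ωB97M-V/def2-TZVP//B3LYP-D3(BJ)/def2-SVP raises the barrier, counted from the separated molecules, by 7.1 kcal/mol.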